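The drawings come first, as they are all that can be trusted at this stage. In `[CH:4]#[N+:1][NH-:2]` the chain runs from C4 through N1 to N2, and each end carries one hydrogen. Neither end has a substituent that would tell it from the other. In `C1CC1[C:5]#[CH:9]` the two carbons of the triple bond do differ: C5 bears the cyclopropyl group and C9 bears a hydrogen. The only group in the whole system that can separate the two orientations therefore stands directly on a reacting atom.

What has to be known, then, is which end of the chain meets which end of the triple bond. There are two pairings, and each makes two new bonds and closes a five-membered ring. On the substituted carbon at nitrogen path, C4-C9 forms and N2-C5 forms, and the product is `[cH:4]1[cH:9][c:5](C2CC2)[nH:2][n:1]1`, with the cyclopropyl group on the ring carbon bonded to N2. On the substituted carbon at carbon path, C4-C5 forms and N2-C9 forms, and the product is `[cH:4]1[n:1][nH:2][cH:9][c:5]1C1CC1`, with the cyclopropyl group on the ring carbon between C4 and C9.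

What would a blind forecast make of this fork? The forecaster reasoned that the chain would have its largest orbital amplitude on C4. It reasoned that the cyclopropyl group would act as a mild donor and would push amplitude toward C9. The forecaster argued that large amplitude should meet large amplitude, which would bond C4 to C9 and leave C5 for N2. It thought that the carbon with the cyclopropyl group would sit more comfortably beside the small nitrogen end. The forecaster expected that the substituted carbon at nitrogen path would have the lower barrier.

What follows is electronic energy at ωB97M-V/def2-TZVP on geometries from B3LYP-D3(BJ)/def2-SVP in the gas phase wherever nothing else is named, with each barrier counted from the separated molecules. The blind forecast that the substituted carbon at nitrogen path would have the lower barrier does not hold: the barrier in electronic energy above the separated molecules at ωB97M-V/def2-TZVP//B3LYP-D3(BJ)/def2-SVP in the gas phase on the substituted carbon at nitrogen path, 9.9 kcal/mol, and that on the substituted carbon at carbon path, 10.7 kcal/mol, are about the same.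

Two barriers leave the structures at the saddle points still to be inspected. One convention has to stand before any bond is judged: the charges are IAO charges and the bond orders are of Wiberg's kind, in the IAO basis, at B3LYP-D3(BJ)/def2-SVP. How far apart are the atoms that have to bond? The calculation has C4-C9 at 2.29 Å and N2-C5 at 2.48 Å at the transition state of the substituted carbon at nitrogen path. The rival pairing comes to C4-C5 at 2.29 Å and N2-C9 at 2.42 Å at the transition state of the substituted carbon at carbon path. Is one new bond of that rival pairing in front of its partner? At the transition state of the substituted carbon at carbon path, C4-C5 and N2-C9 are about equally far along. And where on the way from the starting molecules to the ring do these saddle points stand? The transition state is early in both paths.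

Now the gap between the barriers, stated with care. The barrier in electronic energy above the separated molecules at ωB97M-V/def2-TZVP//B3LYP-D3(BJ)/def2-SVP in the gas phase of the substituted carbon at carbon path and that of the substituted carbon at nitrogen path lie 0.8 kcal/mol apart, which counts as about the same. Can one path be named on these figures? The substituted carbon at nitrogen path and the substituted carbon at carbon path lie too close to name a winner.

Do the ends of the chain differ between the two saddle points? The two paths are about the same in the charge on C4 and the charge on N2, all at the transition state. The two carbons of the former triple bond are the atoms left to inspect, and the computed structure shows C9 with a charge of -0.25 e at the transition state of the substituted carbon at nitrogen path and C5 with a charge of -0.01 e. The rival pairing has C9 with a charge of -0.23 e at the transition state of the substituted carbon at carbon path and C5 with a charge of -0.05 e.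

The two products are separate molecules and need their own answer. The reaction energy in electronic energy between the separate, relaxed molecules of the two sides at ωB97M-V/def2-TZVP//B3LYP-D3(BJ)/def2-SVP in the gas phase on the substituted carbon at carbon path, -109.0 kcal/mol, is higher than that on the substituted carbon at nitrogen path, -110.9 kcal/mol. Last comes the method used for the geometries: the barrier in electronic energy above the separated molecules at B3LYP-D3(BJ)/def2-SVP in the gas phase on the substituted carbon at nitrogen path, 6.9 kcal/mol, is lower than that on the substituted carbon at carbon path, 8.0 kcal/mol.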